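What happens when the ring `CCC[C:4]1=[CH:2][CH2:3][N:9]=[N:8][CH2:1]1` loses its nitrogen, and how high is the barrier on the way?

Start with what the drawing gives you. The propyl group stands on C4, a ring carbon that is double-bonded to C2 and singly bonded to C1. Next to the two nitrogens sit two methylene groups: C1 is bonded to N8, and C3 is bonded to N9. The ring has six atoms, and N8 and N9 are joined by a double bond. So the two methylene carbons have different surroundings: C1 is bonded directly to the propyl-bearing carbon, whereas C3 is bonded to C2.

The products are the diene `[CH2:3]=[CH:2][C:4](=[CH2:1])CCC` and dinitrogen, `[N:9]#[N:8]`. To get there, C3-N9 and C1-N8 break. C3-C2 and C4-C1 each rise to a double bond, C2-C4 drops to a single bond, and N8-N9 rises to a triple bond.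

From these structures one would expect six electrons to shift around the ring at once, so the path should run in one stage through a single transition state. The forecaster reasoned that making dinitrogen and a conjugated diene would release a great deal of energy. It concluded that the transition state should come early and lie closer to the reactant ring than to the separated fragments. The forecaster thought the carbon-nitrogen bonds beside the nitrogen pair would be weak, and it expected a barrier well below that of a comparable all-carbon ring opening.

The propyl group also gave the forecaster a reason to separate the two breaking bonds. The forecaster argued that an allyl-like fragment would develop as one bond stretched, and that the propyl group would help it most at a terminus. If C3-N9 stretched first, that fragment would run over C3, C2 and C4 with the propyl-bearing carbon at its end. If C1-N8 stretched first, the propyl-bearing carbon would sit at the centre and would help less. The forecaster concluded that C3-N9 should change ahead of C1-N8.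

Now let us walk along the path. Barriers are counted from the minimum at the reactant end of the path; unless something else is named they are given in electronic energy, in the gas phase, at B3LYP-D3(BJ)/def2-SVP. Charges are IAO charges and bond orders are Wiberg bond orders in the IAO basis.

How high is the summit? The climb comes out as a 10.4 kcal/mol barrier in electronic energy above the minimum at the reactant end of the path at B3LYP-D3(BJ)/def2-SVP in the gas phase, and beside it stands a 13.6 kcal/mol barrier in electronic energy above the minimum at the reactant end of the path at ωB97M-V/def2-TZVP//B3LYP-D3(BJ)/def2-SVP in the gas phase. For the height, the blind forecast of 34.0 kcal/mol for the barrier in electronic energy above the minimum at the reactant end of the path at B3LYP-D3(BJ)/def2-SVP in the gas phase came out 23.6 kcal/mol too high.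

And where on the path does the summit stand? The transition state lies at 28% of the stretch of the path in which the bonds change. The blind forecast that the transition state would be early holds: judged by how far the bond changes have come, the transition state is early.

Now go over the summit toward the products, and keep your eye on the two carbon-nitrogen bonds. At 48% of the stretch of the path in which the bonds change the electronic energy at B3LYP-D3(BJ)/def2-SVP in the gas phase is 3.8 kcal/mol above the minimum at the reactant end of the path, with C3-N9 at 2.04 Å (bond order 0.30), C1-N8 at 2.04 Å (0.31). Move on to the end of the stretch and look at the same pair again. At 97% of that stretch the energy is -20.4 kcal/mol, with C3-N9 at 2.51 Å (bond order 0.05), C1-N8 at 2.51 Å (0.06).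

That leaves the question of timing: how do the two bonds keep pace with each other? C3-N9 reaches half of its change at 35% of the stretch of the path in which the bonds change, and C1-N8 reaches half of its change at 36% of that stretch. At the transition state, C3-N9 and C1-N8 are about equally far along. Concerning the sequence, the blind forecast that C3-N9 would change before C1-N8 along the path does not hold: along the path C3-N9 and C1-N8 change together. The forecast that the path would run in one stage holds: along the path the bonds change in one stage.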